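The bonds to be made and broken in `[CH3:1][OH:9].COC(C/[CH:4]=[N:6]/C)OC>>[CH2:1]=[O:9].COC(C[CH2:4][NH:6]C)OC` are four: H1-C4 and H9-N6 form, H1-C1 and O9-H9 break. As drawn, from left to right, this step is an uncatalysed transfer of two hydrogens from an alcohol to an imine.

The alcohol is methanol, `[CH3:1][OH:9]`: C1 carries O9, H1 and two further hydrogens, and O9 carries H9. The imine, `C/[N:6]=[CH:4]/CC(OC)OC`, has its double bond between C4 and N6. On N6 stands a methyl group, with no hydrogen. C4 carries one hydrogen and a methylene group, and that methylene group leads on to an acetal carbon with two methoxy groups and one hydrogen. As drawn, the methyl group on N6 and the methylene group on C4 lie on opposite sides of the double bond. No atom in either molecule carries a formal charge, and neither molecule contains a ring. The two hydrogens that travel start on different atoms of methanol, H1 on carbon and H9 on oxygen, and they arrive on different atoms of the imine, the former H1 on C4 and the former H9 on N6. The acetal carbon, its two methoxy groups, the methylene group and the methyl group on N6 keep their bonds as drawn on both sides of the arrow. Beyond the four bonds named, two bonds change their order. C1-O9 rises to a double bond, which gives formaldehyde, `[CH2:1]=[O:9]`. C4-N6 drops to a single bond, which gives the secondary amine `C[NH:6][CH2:4]CC(OC)OC`, where C4 is now a methylene carbon bearing the former H1 and N6 bears the former H9 beside its methyl group.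

Counted from the separated molecules: electronic energies, gas phase, geometries from B3LYP-D3(BJ)/def2-SVP throughout. From M06-2X/def2-TZVP to ωB97M-V/def2-TZVP this step's barrier goes from 29.3 kcal/mol to 29.2 kcal/mol: by -0.1 kcal/mol. Of its class 76 steps are computed alike: for them that move has a median of -0.2 kcal/mol, and eight of ten lie between -0.6 kcal/mol and +0.1 kcal/mol: this step lies inside that span. A small median move, -0.2 kcal/mol: what counts on a next step of this class computed alike is the allowance, 0.4 kcal/mol around the barrier at M06-2X/def2-TZVP with the median added: it held in eight of ten or more of these steps. On this step itself 29.3 kcal/mol with the median added gives 29.1 kcal/mol, 0.1 kcal/mol from the 29.2 kcal/mol at ωB97M-V/def2-TZVP: within that allowance; without the median added the miss is 0.1 kcal/mol; this step is one of the 76 steps counted.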